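`C[Si](C)(C)[N:1]=[N+:5]=[N-:8].CC[C:9]#[CH:6]`

Student: When the silyl azide meets the alkyne, how do the two new bonds to nitrogen come about along the path?

Start with the ring in which everything happens. Five atoms take part: N1, N5 and N8 of the azide, C9 and C6 of the alkyne. The azide is `C[Si](C)(C)[N:1]=[N+:5]=[N-:8]`. N1 carries the trimethylsilyl group, N5 is the middle nitrogen with the formal positive charge, and N8 is the end nitrogen with the formal negative charge. The alkyne is `CC[C:9]#[CH:6]`. C9 carries the ethyl group and C6 carries the hydrogen. The product is `CC[c:9]1[n:8][n:5][n:1]([Si](C)(C)C)[cH:6]1`, a ring of five members in which the silyl group still stands on N1 and the ethyl group still stands on C9.

Now read off what has to change. N1-C6 forms and N8-C9 forms, and these two new bonds close the ring. The other three links of the ring, N1-N5, N5-N8 and C6-C9, are present in the starting molecules and remain in the product.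

That leaves three questions. Do the two new bonds change as a pair, or one and then the other? Where on the path does the top of the energy lie? How high is it?

Two conventions are needed for the walk along the path. For the energies, the level is B3LYP-D3(BJ)/def2-SVP in the gas phase and the energies are given in electronic energy, unless something else is named; a barrier is counted from the complex of the two partners. For the bonds, bond orders are Wiberg bond orders in the IAO basis and charges are IAO charges.

Look at the two gaps between nitrogen and carbon at a point on the reactant side of the path, and set the two lengths and the two bond orders side by side. In the calculation, 26% into the stretch of the path in which the bonds change, the electronic energy at B3LYP-D3(BJ)/def2-SVP in the gas phase stands at 22.7 kcal/mol above the complex of the two partners; N1-C6 is 2.21 Å long (bond order 0.24), N8-C9 is 2.23 Å long (0.24).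

With that point in view, the question of the top can be put. As to its place, the transition state lies at 32% of the stretch of the path in which the bonds change. The climb itself comes out as a 23.1 kcal/mol barrier in electronic energy above the complex of the two partners at B3LYP-D3(BJ)/def2-SVP in the gas phase. On the same geometries, a second method returns a 26.7 kcal/mol barrier in electronic energy above the complex of the two partners at ωB97M-V/def2-TZVP//B3LYP-D3(BJ)/def2-SVP in the gas phase.

Next, go to the product end and look at the same two contacts again. What are the distances there, what are the bond orders, and where does the energy stand against the complex? The computed path shows that 97% into the stretch of the path in which the bonds change, the electronic energy at B3LYP-D3(BJ)/def2-SVP in the gas phase stands at 41.3 kcal/mol below the complex of the two partners; N1-C6 is 1.47 Å long (bond order 1.17), N8-C9 is 1.43 Å long (1.23).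

What remains is the question of the order of the two new bonds, taken over the whole stretch and not at one point alone. The bond orders followed from one end to the other settle it: along the path N1-C6 and N8-C9 change together.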